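`COC(=O)[CH:9]=[N+:5]=[N-:4].C[C:3](C)=[CH2:6]`

The bonds change within a ring of five atoms at the saddle point: C9, N5 and N4 of the diazo compound, C3 and C6 of the alkene. The whole step is `COC(=O)[CH:9]=[N+:5]=[N-:4].C[C:3](C)=[CH2:6]>>COC(=O)[C@H:9]1[N:5]=[N:4][C:3](C)(C)[CH2:6]1`. In `COC(=O)[CH:9]=[N+:5]=[N-:4]` the carbon C9 bears the methyl ester group and one hydrogen, N5 is the middle nitrogen with the formal positive charge, and N4 is the terminal nitrogen with the formal negative charge. In `C[C:3](C)=[CH2:6]` the carbon C3 bears two methyl groups, and C6 is the methylene end. Two bonds form: C9-C6 is a new bond between the ester-bearing carbon and the methylene end, and N4-C3 is a new bond between the terminal nitrogen and the dimethyl-substituted carbon. C9-N5 drops to a single bond, and C6-C3 drops to a single bond as well. The product `COC(=O)[C@@H]1CC(C)(C)N=N1` keeps a nitrogen-nitrogen double bond as drawn and carries no formal charges. In the transition state, the ester carbonyl group is s-trans to the reacting C9-N5 double bond.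

The saddle point and the minima on both sides were optimised at B3LYP-D3(BJ)/def2-SVP in the gas phase; every other level enters as a single point on those geometries. How high does the saddle point stand above the two separated molecules, and how does the answer depend on the level named beside it? On the convention, what follows is electronic energy at B3LYP-D3(BJ)/def2-SVP in the gas phase wherever nothing else is named, with each barrier counted from the separated molecules. The geometry's own level yields a barrier of 16.0 kcal/mol in electronic energy above the separated molecules at B3LYP-D3(BJ)/def2-SVP in the gas phase, and the ring closure comes with a reaction energy in electronic energy between the separate, relaxed molecules of the two sides at B3LYP-D3(BJ)/def2-SVP in the gas phase that comes to -28.5 kcal/mol.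

What does the other basis set give with the name of the functional kept? The single points return a barrier of 14.7 kcal/mol in electronic energy above the separated molecules at B3LYP-D3(BJ)/6-31G(d)//B3LYP-D3(BJ)/def2-SVP in the gas phase. As a shift, set against B3LYP-D3(BJ)/def2-SVP, B3LYP-D3(BJ)/6-31G(d)//B3LYP-D3(BJ)/def2-SVP lowers the barrier, counted from the separated molecules, by 1.3 kcal/mol, both in electronic energy in the gas phase.

Next come the two levels that share another name. With the basis set of the geometry, the result is a barrier of 19.5 kcal/mol in electronic energy above the separated molecules at ωB97X-D/def2-SVP//B3LYP-D3(BJ)/def2-SVP in the gas phase; set against B3LYP-D3(BJ)/def2-SVP, ωB97X-D/def2-SVP//B3LYP-D3(BJ)/def2-SVP raises the barrier, counted from the separated molecules, by 3.4 kcal/mol, both in electronic energy in the gas phase. With the triple-zeta set, the step shows a barrier of 22.9 kcal/mol in electronic energy above the separated molecules at ωB97X-D/def2-TZVP//B3LYP-D3(BJ)/def2-SVP in the gas phase, and set against B3LYP-D3(BJ)/def2-SVP, ωB97X-D/def2-TZVP//B3LYP-D3(BJ)/def2-SVP raises the barrier, counted from the separated molecules, by 6.9 kcal/mol, both in electronic energy in the gas phase. The reaction energy there is a reaction energy in electronic energy between the separate, relaxed molecules of the two sides at ωB97X-D/def2-TZVP//B3LYP-D3(BJ)/def2-SVP in the gas phase that comes to -31.1 kcal/mol.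

One level remains. It assigns the step a barrier of 22.4 kcal/mol in electronic energy above the separated molecules at M06-2X/def2-TZVP//B3LYP-D3(BJ)/def2-SVP in the gas phase. Here set against B3LYP-D3(BJ)/def2-SVP, M06-2X/def2-TZVP//B3LYP-D3(BJ)/def2-SVP raises the barrier, counted from the separated molecules, by 6.4 kcal/mol, both in electronic energy in the gas phase.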